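`C[C:7]#[N+:4][S-:5].CC(C)(C)[C:8]#[CH:9]>>CC(C)(C)[c:8]1[c:7](C)[n:4][s:5][cH:9]1`

`FC(F)[C:7]#[N+:4][S-:5].CC(C)(C)[C:8]#[CH:9]>>CC(C)(C)[c:8]1[c:7](C(F)F)[n:4][s:5][cH:9]1`

The two reactions drawn here belong to one class: read from left to right, each is a 1,3-dipolar cycloaddition of a nitrile sulfide to an alkyne.

Both the methyl member and the difluoromethyl member start from the same alkyne: a terminal triple bond, C8-C9, with a tert-butyl group on C8 and a hydrogen on C9. The other partner is a nitrile sulfide, a chain of three atoms, C7, N4 and S5, with a triple bond between C7 and N4, a formal plus charge on N4 and a formal minus charge on S5. In each reaction two new bonds form: C7-C8 and S5-C9. The ends of the chain, C7 and S5, take the two alkyne carbons between them, and N4 in the middle picks up no new partner. No bond is drawn as breaking. C7-N4 and C8-C9 stay in place as ring bonds, each drawn as a double bond in the product.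

The one change is the group on C7: methyl in the methyl member, difluoromethyl in the difluoromethyl member. That group sits directly on a reacting atom, the carbon that takes the new C7-C8 bond. The tert-butyl group and the hydrogen come through unchanged. Each product is an isothiazole, a five-membered ring of three carbons, one nitrogen and one sulfur. The ring carries the tert-butyl group on C8, next to C7 with the varied group, and the hydrogen on C9, next to S5.

The barriers are given in electronic energy, in the gas phase; which barrier is the lower is said only for gaps over 1.0 kcal/mol; both members' barriers are counted from the separated molecules; no structure is optimised anew for either level: the geometries are those of B3LYP-D3(BJ)/def2-SVP.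

The methyl member comes to a barrier of 20.1 kcal/mol at B3LYP/def2-SVP, the difluoromethyl member to one of 13.7 kcal/mol, a gap of 6.4 kcal/mol with the difluoromethyl member as the lower.

For the methyl member the barrier at B3LYP-D3(BJ)/def2-SVP is 12.2 kcal/mol, for the difluoromethyl member it is 5.9 kcal/mol; the gap is 6.3 kcal/mol, and the lower barrier is the difluoromethyl member's.

The methyl member's barrier moves by -7.9 kcal/mol from B3LYP/def2-SVP to B3LYP-D3(BJ)/def2-SVP, the difluoromethyl member's by -7.8 kcal/mol: the gap (the difluoromethyl member's barrier less the methyl member's) goes from -6.4 kcal/mol to -6.3 kcal/mol and so moves by 0.1 kcal/mol.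

Taking the counted pairs of the class together, 312 pairs of 247 reactions, the sizes of the moves have these medians: 7.7 kcal/mol for a barrier, 0.3 kcal/mol for a gap; for eight of ten gaps the move is 0.8 kcal/mol or less; the order that is called at B3LYP/def2-SVP, in 111 pairs, stands at B3LYP-D3(BJ)/def2-SVP in 79, is turned round in 5 and is too close to call in 27; this pair is among those counted.

Should a further pair of this class come up, the gap at B3LYP/def2-SVP stands for the gap at B3LYP-D3(BJ)/def2-SVP, give or take 0.8 kcal/mol in eight cases of ten; a single barrier is another matter: its median move, 7.7 kcal/mol, is at least twice the gap's, 0.3 kcal/mol; the 0.8 kcal/mol comes from the spread of the gaps' moves and says nothing of the error of either level.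

With 0.1 kcal/mol, the move of this pair's gap lies within the allowance of 0.8 kcal/mol; and the order stands: the lower barrier is the difluoromethyl member's at B3LYP/def2-SVP and at B3LYP-D3(BJ)/def2-SVP.

How often such an estimate holds was counted on some computed cases of the class; for further cases it may hold less often.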